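How high is the barrier for `[H]/[N:3]=[C:1]1\[CH:6]=[CH:9]O[C:2]1=C>>C=[C:2]1O[CH:9]1[CH:6]=[C:1]=[NH:3]`, and what does its transition state look like?

On seeing only these structures, the forecaster pictured a shift of C2 across the C1-C6-C9 unit. It thought the oxygen tether would keep C2 near both ends of that unit. Let us read the drawing slowly, atom by atom, so that you can follow this. The drawn reactant is a five-membered ring holding one oxygen, with an exocyclic methylene on one ring carbon and an imine on its neighbour. The drawn product holds a three-membered ring with one oxygen, and it keeps the exocyclic methylene. In the labels, C2 bears the methylene and is bonded to the ring oxygen and to C1. C1 bears N3, and C9 is bonded to the oxygen and to C6. Reading across the arrow, C2-C9 forms and C2-C1 breaks. C9-C6 drops to a single bond and C1-C6 rises to a double bond. C1 ends up between C6 and N3 in a cumulated chain.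

Now follow the reasoning from there. The forecaster expected the electrons left at C1 to combine with the imine into a cumulated carbon-nitrogen unit. It reasoned that a product with a cumulene should lie uphill of the reactant. It argued that a thermal shift of this kind should enjoy little electronic help at the transition state. From those two thoughts the forecaster guessed a figure for the barrier. The forecaster concluded that an uphill step should have a late transition state that looks like the product. It judged that the methylene on C2 and the imine nitrogen should leave that character unchanged. For the lengths, the forecaster guessed that C2-C1 should be largely broken at the saddle point. It expected C2-C9 to be substantially formed but still stretched.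

With the forecast laid out, we can turn to the calculation, and the energies need a convention. Barriers are counted from the minimum at the reactant end of the path; unless something else is named they are given in electronic energy, in the gas phase, at M06-2X/def2-TZVP//B3LYP-D3(BJ)/def2-SVP. The path runs over a saddle point with a single imaginary frequency of 815i cm-1, and along the path the bonds change in one stage. The two ends of the path lie apart by a 42.0 kcal/mol reaction energy in electronic energy between the minima at the two ends of the path at M06-2X/def2-TZVP//B3LYP-D3(BJ)/def2-SVP in the gas phase. The climb comes out as a barrier of 94.7 kcal/mol in electronic energy above the minimum at the reactant end of the path at M06-2X/def2-TZVP//B3LYP-D3(BJ)/def2-SVP in the gas phase. The blind forecast of 50.0 kcal/mol for the barrier in electronic energy above the minimum at the reactant end of the path at M06-2X/def2-TZVP//B3LYP-D3(BJ)/def2-SVP in the gas phase was 44.7 kcal/mol too low.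

Turn now to the geometry, beginning with the new bond. The finished bond appears as C2-C9 at 1.44 Å at the product end of the path. The optimised saddle structure has C2-C9 at 1.65 Å at the transition state. The forecast of 1.92 Å for C2-C9 was 0.27 Å too long. The bond being broken starts out as C2-C1 at 1.50 Å at the reactant end of the path. The computed saddle structure has C2-C1 at 1.94 Å at the transition state. The forecast of 2.10 Å for C2-C1 was 0.16 Å too long.

For the last question a scale is needed: bond orders are Wiberg bond orders in the IAO basis and charges are IAO charges, at B3LYP-D3(BJ)/def2-SVP. How far have the bonds come? The saddle structure carries a bond order of 0.62 for C2-C9 at the transition state and a bond order of 0.43 for C2-C1. C2-C9 has made 62% of its change in bond order, and C2-C1 has made 57% of its change in bond order. The two forming and breaking bonds have made 60% of their change in bond order on average. The three other changing bonds show a bond order of 1.44 for C1-C6, a bond order of 1.92 for C1-N3 and a bond order of 1.26 for C9-C6. Alongside these stands a synchronicity of 0.96 at the transition state. The blind forecast that the transition state would be late does not hold: this is a central transition state.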